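Which bonds are made and broken, and between which named atoms, in the step `C[S@:7](=[O:8])[CH2:1][CH2:6]c1ccccn1>>C[S:7][OH:8].c1ccc([CH:6]=[CH2:1])nc1`?

The step drawn here, read from left to right, is a sulfoxide syn elimination.

One bond has to be made and two have to be broken: H6-O8 forms, H6-C6 breaks and C1-S7 breaks. Besides these, C6-C1 rises to a double bond.

The reactant is a single molecule in which a chain of two methylene carbons links a sulfoxide to a pyridine ring. S7 carries three groups as drawn: a methyl group, O8 by a double bond, and C1. Its configuration is drawn as defined, so S7 is a stereocentre. C1 is a methylene carbon joined to S7 and to C6. C6 is the other methylene carbon; it bears H6, a second hydrogen and the pyridine ring, which it joins at the ring carbon next to the ring nitrogen. The ring has six atoms, five carbons and one nitrogen. The bonds that change all lie outside it. The named atoms make up the chain O8, S7, C1, C6, H6, so in the reactant O8 and H6 stand at its two ends, four bonds apart. All three species are drawn without formal charges.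

The product side holds two molecules. What is new in the first is a hydroxyl group: O8 now bears the former H6 and has a single bond to S7, and S7, with the methyl group and O8 as its two neighbours, is no longer a stereocentre. What is new in the second is a vinyl group on the pyridine ring: C6 now bears one hydrogen and the ring, and C1 is a terminal methylene carbon.

Both barriers count from the reactant at its lowest located minimum, at B3LYP-D3(BJ)/def2-SVP, with geometries and harmonic frequencies of that level, as an ideal gas at 298.15 K and 1 atm; in this class one molecule passes through the saddle point.

Added here are the changes in zero-point energy and thermal enthalpy and the entropy term, which is minus the temperature times the change in entropy.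

In electronic energy 21.6 kcal/mol, in free energy 17.7 kcal/mol: this reaction's correction comes to -3.9 kcal/mol.

Over 66 counted reactions of the class: a median of -4.0 kcal/mol, -4.8 kcal/mol to -3.1 kcal/mol for four in five; here it lies inside that range.

Taking 4.0 kcal/mol off the electronic barrier of each of these reactions gave the one in free energy to within 0.9 kcal/mol in at least four cases in five: the margin to keep.

What the median correction gives here, 17.6 kcal/mol, misses the computed 17.7 kcal/mol by 0.1 kcal/mol: inside the margin. The def2-SVP basis is too small for the bonds of oxidised sulfur. On the same geometries the more reliable ωB97M-V/def2-TZVP gives this step an electronic barrier of 32.3 kcal/mol.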